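`CC(C)C[C:3](=[CH2:8])[CH-:9][N+:2]#[C:7]C`

Start with the bonds. One bond has to be made, C7-C8, and none is drawn as breaking. Here is the reaction: `CC(C)C[C:3](=[CH2:8])[CH-:9][N+:2]#[C:7]C>>CC(C)C[C:3]1=[CH:9][N:2]=[C:7](C)[CH2:8]1`.

Read the left side with me. C7 carries a methyl group and stands in a triple bond to N2, which bears the formal positive charge. N2 is joined to C9, the carbon with the formal negative charge. C9 is joined to C3, and C3 carries the isobutyl group and a double bond to the methylene end, C8. So you have a chain of five atoms, C7, N2, C9, C3 and C8, and the new bond joins its two ends.

Now the right side. It carries no formal charges, and it holds a five-membered ring. Walk round that ring yourself: C3, C9, N2, C7, C8. The methyl group still stands on C7 and the isobutyl group on C3. Count the hydrogens as well: C8 has two on both sides and C9 has one, so no hydrogen moves.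

Compare the two drawings bond by bond. C3-C8 drops to a single bond. C9-C3 rises to a double bond. C7-N2 drops to a double bond. C9-N2 is drawn single on both sides, so the drawing shows you no change there.

The step drawn here, read from left to right, is a 1,5-electrocyclisation of a C-vinyl nitrile ylide.

You need two conventions before we walk the path. The level is B3LYP-D3(BJ)/def2-SVP in the gas phase and the energies are given in electronic energy, unless something else is named; a barrier is counted from the minimum at the reactant end of the path. Also, by bond order is meant the Wiberg bond order in the IAO basis.

Keep your eye on the pair C7 and C8: at 1% of the stretch of the path in which the bonds change the electronic energy at B3LYP-D3(BJ)/def2-SVP in the gas phase is 8.1 kcal/mol above the minimum at the reactant end of the path, with C7-C8 at 2.79 Å (bond order 0.14).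

Where does the transition state lie on this path? The transition state lies at 31% of the stretch of the path in which the bonds change. How high is it? The calculation gives an 11.7 kcal/mol barrier in electronic energy above the minimum at the reactant end of the path at B3LYP-D3(BJ)/def2-SVP in the gas phase. Beside that stands a 9.1 kcal/mol barrier in electronic energy above the minimum at the reactant end of the path at ωB97M-V/def2-TZVP//B3LYP-D3(BJ)/def2-SVP in the gas phase.

How far has the bond change come at that saddle point? Judged by how far the bond change has come at the transition state, 24% (under 40% early, over 60% late), the transition state is early; the per cent of the stretch says where it lies on the way, which is another measure. The path has a single stage.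

At what point has C7-C8 reached half of its change? C7-C8 reaches half of its change at 51% of the stretch of the path in which the bonds change.

Look at C7-C8 once more: at 75% of the stretch of the path in which the bonds change the electronic energy at B3LYP-D3(BJ)/def2-SVP in the gas phase is 8.3 kcal/mol below the minimum at the reactant end of the path, with C7-C8 at 1.94 Å (bond order 0.80).

At 75% of that stretch the path is not yet at its end: the energy there lies 34.8 kcal/mol above the minimum at the product end of the path. The step as a whole has a reaction energy of -43.1 kcal/mol in electronic energy between the minima at the two ends of the path at B3LYP-D3(BJ)/def2-SVP in the gas phase. This step's reaction energy is better taken from ωB97M-V/def2-TZVP, which on the same geometries gives -51.8 kcal/mol.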